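Start with the structure itself, `C=[C:5]([C:6](C)=O)/[C:4](C)=[N:1]/N`, and read off what sits where. C5 carries a terminal methylene group through a double bond, the acetyl carbon C6, and C4. C4 bears a methyl group and is doubly bonded to N1, and N1 carries an amino group. C6 has its own methyl group and its carbonyl oxygen.

Now look at the product, `C=[C:5]=[C:4](C)[N:1](N)[C:6](C)=O`. What has moved? The acetyl group. C6-N1 forms, C6-C5 breaks. C4-N1 drops to a single bond, and C4-C5 rises to a double bond, so C5 is now doubly bonded on both sides. Which atoms take part? N1, C4, C5 and C6, and at the saddle point these reacting atoms form a ring of four atoms.

The saddle point and the minima on both sides of it were optimised at B3LYP-D3(BJ)/def2-SVP in the gas phase. The two other levels are single points on those structures. That leaves you with questions. How high is the climb for an acetyl group that has to cross from C5 to N1? By how much does that height move when the level changes? And does the energy of the whole step move along with it?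

You need a convention here, and you get it once: unless something else is named, an energy here is an electronic energy at B3LYP-D3(BJ)/def2-SVP in the gas phase, and a barrier is counted from the minimum at the reactant end of the path.

Take the shifts one level at a time. You will find that going from B3LYP-D3(BJ)/def2-SVP to M06-2X/def2-TZVP//B3LYP-D3(BJ)/def2-SVP, in electronic energy in the gas phase, raises the barrier, counted from the minimum at the reactant end of the path, by 2.3 kcal/mol. And the other level? There, going from B3LYP-D3(BJ)/def2-SVP to ωB97M-V/def2-TZVP//B3LYP-D3(BJ)/def2-SVP, in electronic energy in the gas phase, raises the barrier, counted from the minimum at the reactant end of the path, by 1.4 kcal/mol.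

Now the heights themselves, in the same order of levels: keeping the structures of the saddle point and of the minima on both sides as B3LYP-D3(BJ)/def2-SVP gave them, the barrier in electronic energy above the minimum at the reactant end of the path in the gas phase is 50.2 kcal/mol at B3LYP-D3(BJ)/def2-SVP, 52.5 kcal/mol at M06-2X/def2-TZVP and 51.6 kcal/mol at ωB97M-V/def2-TZVP.

What about the two ends of the path? At the level of the geometry the calculation finds a reaction energy in electronic energy between the minima at the two ends of the path at B3LYP-D3(BJ)/def2-SVP in the gas phase that comes to 11.3 kcal/mol. The next level yields a reaction energy in electronic energy between the minima at the two ends of the path at M06-2X/def2-TZVP//B3LYP-D3(BJ)/def2-SVP in the gas phase that comes to 10.3 kcal/mol. The remaining one has a reaction energy in electronic energy between the minima at the two ends of the path at ωB97M-V/def2-TZVP//B3LYP-D3(BJ)/def2-SVP in the gas phase that comes to 11.2 kcal/mol.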